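Notes to self, read off the drawing: `C[N+:4](C)([C@H:9](C(N)=O)[CH3:2])[O-:3]>>NC(=O)[CH:9]=[CH2:2].C[N:4](C)[OH:3]`. In the reactant `[CH3:2][C@@H:9](C(N)=O)[N+:4](C)(C)[O-:3]`, N4 bears a formal plus charge and carries two methyl groups, O3 with a formal minus charge, and C9. C9 is a stereocentre: it holds one hydrogen, the amide group through its carbonyl carbon, and C2, a methyl carbon that includes H2. The step drawn here, read from left to right, is a Cope elimination. O3 takes H2 from C2: H2-C2 breaks and H2-O3 forms. C9-N4 breaks in the same step, and C2-C9 rises to a double bond. One molecule becomes two. C2 and C9 are the alkene carbons of acrylamide, `[CH2:2]=[CH:9]C(N)=O`, with C2 a terminal methylene and C9 bonded to the carbonyl carbon. N4 and O3 leave in dimethylhydroxylamine, `CN(C)O`, where neither bears a formal charge. The geometries are those optimised in the gas phase, and a solvent model enters by single-point energies on them; each barrier stands above the reactant at its lowest located minimum; all barriers rest on electronic energies from B3LYP-D3(BJ)/def2-SVP. This step's barrier stands at 25.4 kcal/mol in a conductor-like polarizable continuum model of acetonitrile and at 24.9 kcal/mol in the SMD (solvation model based on density) continuum model of acetonitrile, a shift of -0.5 kcal/mol with the change of model. Among the steps counted for the class, 64 in all, a median shift of -1.2 kcal/mol is found, and a span of -1.6 kcal/mol to -0.8 kcal/mol for eight of ten; this step is one of the counted; it lies above that span. If a further step of this class is in question, to get the barrier in the SMD model of acetonitrile, take 1.2 kcal/mol off the one in the conductor-like model of acetonitrile, plus or minus 0.4 kcal/mol (so far does the span reach from its median); such a margin leaves each model's own error aside. Worked through for this step, 25.4 kcal/mol less 1.2 kcal/mol equals 24.2 kcal/mol, beside 24.9 kcal/mol computed in the SMD model of acetonitrile, so that 0.7 kcal/mol lies between the two, outside the margin; the barrier in the conductor-like model of acetonitrile, left as it is, lies 0.5 kcal/mol from the value computed in the SMD model of acetonitrile: nearer than the rule's estimate. On the same geometries the more reliable ωB97M-V/def2-TZVP puts this step's gas-phase barrier 9.1 kcal/mol higher than B3LYP-D3(BJ)/def2-SVP does.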